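How does this open chain with a bromine on it close up into two rings, and how high is the barrier on the way?

Let us start with the drawing: `Br[C:4](/[CH:6]=[CH:9]/CCCC[CH:1]=[CH2:8])=[CH2:5]>>Br[C:4]1=[CH:6][C@H:9]2CCCC[C@@H:1]2[CH2:8][CH2:5]1`. The bromine sits on C4, which has a double bond to the methylene end C5 and a single bond to C6. C6 is double-bonded to C9. C9 carries a chain of four saturated carbons that ends at C1, and C1 is double-bonded to the methylene end C8.

The step drawn here, read from left to right, is an intramolecular Diels-Alder reaction.

Let us stay with the drawing a little longer. Two bonds form: C9-C1 and C5-C8. C6-C4 rises to a double bond, while C9-C6, C4-C5 and C1-C8 each drop to a single bond. The drawn product has two six-membered rings that share one bond.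

Now hear what a forecaster reasoned from the structures alone. The forecaster reasoned that the bromine would hardly polarise the event and that the plain terminal alkene would bring no activation either. It expected the barrier to be set mainly by the cost of reaching the reactive shape of the chain. The forecaster thought that C9-C1 would change before C5-C8 because the chain should hold those two carbons close. It reasoned that the transition state would be central, with both bonds partly formed, and that the path would run in one stage with no intermediate.

Now we can go to the calculation. From here on, the level is B3LYP-D3(BJ)/def2-SVP in the gas phase, the energies are given in electronic energy and a barrier is counted from the minimum at the reactant end of the path, unless something else is named. Charges are IAO charges and bond orders are Wiberg bond orders in the IAO basis.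

Where does the transition state lie? The transition state lies at 44% of the stretch of the path in which the bonds change.

Now watch C9-C1 and C5-C8: once 44% of the stretch of the path in which the bonds change lies behind, the electronic energy at B3LYP-D3(BJ)/def2-SVP in the gas phase has come to 16.3 kcal/mol above the minimum at the reactant end of the path; C9-C1 measures 2.33 Å (bond order 0.30), C5-C8 measures 2.23 Å (0.36).

You asked about the height of the climb. One figure from the calculation is a barrier that comes to 22.3 kcal/mol in electronic energy above the minimum at the reactant end of the path at ωB97M-V/def2-TZVP//B3LYP-D3(BJ)/def2-SVP in the gas phase. Right beside it stands the path's own figure, a barrier that comes to 16.3 kcal/mol in electronic energy above the minimum at the reactant end of the path at B3LYP-D3(BJ)/def2-SVP in the gas phase. The blind forecast of 27.0 kcal/mol for the barrier in electronic energy above the minimum at the reactant end of the path at B3LYP-D3(BJ)/def2-SVP in the gas phase lies 10.7 kcal/mol over the calculated value.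

Do C9-C1 and C5-C8 change together or one after the other? The blind forecast that C9-C1 would change before C5-C8 along the path has the numbers leaning against it: they put C5-C8 ahead, though not by enough on every measure for a firm call.

On the place of the saddle point, the blind forecast that the transition state would be central does not hold: at the transition state the two forming bonds stand, on average, at 33% of their change in bond order; under 40% counts as early and over 60% as late, so it is early; the per cent of the stretch measures something else, the place on the way. The blind forecast that the path would run in one stage holds: the path has a single stage.

Let us take one more look at C9-C1 and C5-C8: once 100% of the stretch of the path in which the bonds change lies behind, the electronic energy at B3LYP-D3(BJ)/def2-SVP in the gas phase has come to 30.0 kcal/mol below the minimum at the reactant end of the path; C9-C1 measures 1.73 Å (bond order 0.91), C5-C8 measures 1.61 Å (0.97).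

The path goes on beyond the point at 100% of that stretch: the energy there is still 17.2 kcal/mol above the minimum at the product end of the path. The step comes out with a reaction energy of -47.2 kcal/mol in electronic energy between the minima at the two ends of the path at B3LYP-D3(BJ)/def2-SVP in the gas phase.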